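On the alkyne `c1cncc([C:3]#[CH:8])c1`, C3 carries a pyridine ring, joined at the ring position meta to the ring nitrogen, and C8, the other end of the triple bond, carries hydrogen. In the second reactant, `[CH:6]#[N+:5][NH-:2]`, the chain of C6, N5 and N2 has hydrogen on both of its ends, with a formal positive charge on N5 and a formal negative charge on N2. The product is `c1cncc(-[c:3]2[cH:6][n:5][nH:2][cH:8]2)c1`, a pyrazole with the pyridine ring on C3. The step drawn here, read from left to right, is a 1,3-dipolar cycloaddition of a nitrile imine to an alkyne. Two bonds form: C6-C3 joins the carbon end of the nitrile imine to the alkyne carbon bearing the pyridine ring, and N2-C8 joins its nitrogen end to the alkyne carbon bearing hydrogen. The new five-membered ring runs C3, C6, N5, N2, C8. No connection between atoms is lost: C6-N5 and C3-C8 are each drawn triple on the reactant side and stand as bonds of the pyrazole ring on the product side. The product carries no formal charges; N2 is the ring nitrogen bearing hydrogen, N5 the ring nitrogen bearing none, and C6 and C8 each bear hydrogen. One set of geometries, optimised at B3LYP-D3(BJ)/def2-SVP, serves both levels; the energies are electronic, in the gas phase; a reaction energy is the difference between the separate, relaxed molecules of the two sides. The reaction energy of this step is -107.6 kcal/mol at M06-2X/def2-TZVP, -110.7 kcal/mol at ωB97M-V/def2-TZVP: a shift of -3.1 kcal/mol. Within the class, over 384 counted steps, the shift has its median at -4.0 kcal/mol; -5.1 kcal/mol to -3.1 kcal/mol holds eight of ten; this step, one of those counted, lies at the upper end of that span. For a further step in this class, take 4.0 kcal/mol off its reaction energy at M06-2X/def2-TZVP to estimate the one at ωB97M-V/def2-TZVP, give or take 1.1 kcal/mol, as far as that span reaches from the median; the margin tells how well the one level can stand in for the other in this class, not how accurate either is. Applied to this step, the rule turns -107.6 kcal/mol into -111.6 kcal/mol (less 4.0 kcal/mol), against -110.7 kcal/mol at ωB97M-V/def2-TZVP; the difference, 0.9 kcal/mol, is inside the margin.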